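Start with what is drawn, since nothing else can be checked without a calculation: `C[N+:8](=[CH2:3])[N-:7]C(=O)C(F)(F)F.CO/[CH:6]=[CH:5]/C>>CO[C@H:6]1[CH2:3][N:8](C)[N:7](C(=O)C(F)(F)F)[C@@H:5]1C`. N8 carries a methyl group and a formal positive charge, and it is double-bonded to the methylene carbon C3. Its neighbour N7 carries the formal negative charge and a carbonyl group that bears a trifluoromethyl group. On the other molecule, C6 carries a methoxy group and C5 carries a methyl group.

What must change? C3-C6 forms and N7-C5 forms, while C3-N8 drops to a single bond and C6-C5 drops to a single bond. The product as drawn is a five-membered ring that holds both nitrogens, with the methoxy group and the methyl group on neighbouring ring carbons.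

The step drawn here, read from left to right, is a 1,3-dipolar cycloaddition of an azomethine imine to an alkene.

Before trusting any barrier for this step, a sceptic asks how it was obtained. The level is B3LYP-D3(BJ)/def2-SVP in the gas phase, the energies are given in electronic energy and a barrier is counted from the separated molecules, unless something else is named. The saddle point, which has the endo shape with methyl as the reference group, and the minima on both sides were optimised at B3LYP-D3(BJ)/def2-SVP. Each other level is a single point on those geometries.

That leaves open questions. How large is the shift in the barrier on going from the geometry's own level to each of the others? How high is the barrier at each level? What happens to the reaction energy?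

The shifts come first, and M06-2X/6-311+G(d,p) is the first to examine. With B3LYP-D3(BJ)/def2-SVP as the reference, M06-2X/6-311+G(d,p)//B3LYP-D3(BJ)/def2-SVP gives a barrier, counted from the separated molecules, that is 5.4 kcal/mol higher, in electronic energy in the gas phase. The same check is needed for ωB97X-D/def2-SVP. With B3LYP-D3(BJ)/def2-SVP as the reference, ωB97X-D/def2-SVP//B3LYP-D3(BJ)/def2-SVP gives a barrier, counted from the separated molecules, that is 2.9 kcal/mol higher, in electronic energy in the gas phase.

A shift alone leaves the barrier itself unknown, and the reader still needs each value. Level after level on the same structures (the saddle point and the minima on both sides, from B3LYP-D3(BJ)/def2-SVP), the barrier in electronic energy above the separated molecules in the gas phase reads 9.9 kcal/mol at B3LYP-D3(BJ)/def2-SVP, 15.3 kcal/mol at M06-2X/6-311+G(d,p) and 12.8 kcal/mol at ωB97X-D/def2-SVP.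

The two ends of the step remain to be examined, and the same scrutiny applies to them. For the geometry's own level, the calculation has a reaction energy that comes to -41.8 kcal/mol between the separate, relaxed molecules of the two sides, in electronic energy at B3LYP-D3(BJ)/def2-SVP in the gas phase. The next entry is a reaction energy that comes to -43.8 kcal/mol between the separate, relaxed molecules of the two sides, in electronic energy at M06-2X/6-311+G(d,p)//B3LYP-D3(BJ)/def2-SVP in the gas phase. The third entry is a reaction energy that comes to -49.8 kcal/mol between the separate, relaxed molecules of the two sides, in electronic energy at ωB97X-D/def2-SVP//B3LYP-D3(BJ)/def2-SVP in the gas phase.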